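Start with the ring of atoms in which the bonds change, and here is the step that holds it: `COC(=O)[CH:1]=[N+:9]=[N-:5].C[C:7]#[C:4]C1OCCO1>>COC(=O)[C@@H:1]1[N:9]=[N:5][C:4](C2OCCO2)=[C:7]1C`. What do you see? On the left, C1 carries the ester group and a hydrogen and is bonded to N9, and N5 stands at the end of the diazo chain. In the other reactant, C7 carries a methyl group, C4 carries the ring with two oxygens, and C7-C4 is drawn as a triple bond. Which bonds must form? Two: C1-C7 and N5-C4. They join the ends of the two partners, and at the saddle point C1, N9, N5, C4 and C7 form a ring of five atoms. C1-N9 drops to a single bond, and C7-C4 is drawn double in the product. The step drawn here, read from left to right, is a 1,3-dipolar cycloaddition of a diazo compound to an alkyne.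

Where was the geometry found? The saddle point and the minima on both sides were optimised at B3LYP-D3(BJ)/def2-SVP, and every other level you meet here is a single point on those geometries. Energies are given in electronic energy at B3LYP-D3(BJ)/def2-SVP in the gas phase and a barrier is counted from the complex of the two partners, unless something else is named. What are you asking now? How high is the barrier, and how far does the number differ from level to level on the same structures?

Take the change of basis set first. Going from B3LYP-D3(BJ)/def2-SVP to B3LYP-D3(BJ)/6-31G(d)//B3LYP-D3(BJ)/def2-SVP, in electronic energy in the gas phase, lowers the barrier, counted from the complex of the two partners, by 2.2 kcal/mol. Now keep the basis set of the geometry's own level and change the functional. Going from B3LYP-D3(BJ)/def2-SVP to ωB97X-D/def2-SVP//B3LYP-D3(BJ)/def2-SVP, in electronic energy in the gas phase, raises the barrier, counted from the complex of the two partners, by 2.5 kcal/mol. And the barriers themselves? One set of structures, the saddle point and the minima on both sides as optimised at B3LYP-D3(BJ)/def2-SVP, gives a barrier in electronic energy above the complex of the two partners in the gas phase of 26.0 kcal/mol at B3LYP-D3(BJ)/def2-SVP, 23.8 kcal/mol at B3LYP-D3(BJ)/6-31G(d) and 28.5 kcal/mol at ωB97X-D/def2-SVP.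

Now the two ends of the path, in the same order of levels. For the step as drawn, the calculation gives a reaction energy of -36.1 kcal/mol in electronic energy between the minima at the two ends of the path at B3LYP-D3(BJ)/def2-SVP in the gas phase. The change of basis set brings a reaction energy of -39.8 kcal/mol in electronic energy between the minima at the two ends of the path at B3LYP-D3(BJ)/6-31G(d)//B3LYP-D3(BJ)/def2-SVP in the gas phase. The change of functional brings a reaction energy of -43.5 kcal/mol in electronic energy between the minima at the two ends of the path at ωB97X-D/def2-SVP//B3LYP-D3(BJ)/def2-SVP in the gas phase.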